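Start with what you can read off the drawing, `CCOC(=O)[C@H]1[C@H](C)[C@@H:7]2[CH:5]=[N:4][C@@:3]1(C)[N:1]=[N:9]2>>CCOC(=O)[C@H]1[C@H](C)[CH:7]=[CH:5][N:4]=[C:3]1C.[N:9]#[N:1]`. C3 carries a methyl group and is bonded to the ring carbon that bears the ethyl ester. C7 carries a hydrogen, and its ring neighbour bears a methyl group. What joins these two bridgeheads? Three bridges do: the azo unit N1 and N9, the imine unit C5 and N4, and the two saturated carbons with the ester and the methyl.

What has to happen to reach the products? C3-N1 and N9-C7 break, and the azo bridge leaves as dinitrogen. C3-N4 rises to a double bond, C5-N4 drops to a single bond, and C7-C5 rises to a double bond. What stays behind is a ring of six atoms. As drawn, from left to right, this step is a retro-Diels-Alder loss of dinitrogen from the bridged adduct of an azine and an alkene or allene.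

What would you expect from these structures alone? The forecaster reasoned that the two carbon-nitrogen bonds to the azo bridge were weak ones. It argued that the imine should let the new carbon-carbon double bond form in conjugation, and that this should lower the barrier relative to a saturated cage. The forecaster reasoned that the triple bond of free dinitrogen would supply the main driving force. It expected a large release of energy on the way to the products.

Now turn to the calculation. What follows is electronic energy at ωB97M-V/def2-TZVP on geometries from B3LYP-D3(BJ)/def2-SVP in the gas phase, with each barrier counted from the reactant at its lowest located minimum, wherever nothing else is named. How high is the barrier? The calculation gives a barrier of 10.4 kcal/mol at ωB97M-V/def2-TZVP//B3LYP-D3(BJ)/def2-SVP in the gas phase, in electronic energy, above the reactant at its lowest located minimum. The blind forecast of 27.0 kcal/mol for the barrier in electronic energy above the reactant at its lowest located minimum at ωB97M-V/def2-TZVP//B3LYP-D3(BJ)/def2-SVP in the gas phase turned out 16.6 kcal/mol too high.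

What happens to that figure when you swap the level of theory? One set of structures, the saddle point and the minima on both sides as optimised at B3LYP-D3(BJ)/def2-SVP, gives a barrier in electronic energy above the reactant at its lowest located minimum in the gas phase of 6.9 kcal/mol at B3LYP-D3(BJ)/def2-SVP, 9.1 kcal/mol at M06-2X/6-311+G(d,p), 11.7 kcal/mol at ωB97X-D/def2-SVP and 10.4 kcal/mol at ωB97M-V/def2-TZVP. Go through the shifts one at a time. From B3LYP-D3(BJ)/def2-SVP to M06-2X/6-311+G(d,p)//B3LYP-D3(BJ)/def2-SVP the barrier, counted from the reactant at its lowest located minimum, rises by 2.2 kcal/mol; both barriers are in electronic energy in the gas phase. In the same way, from B3LYP-D3(BJ)/def2-SVP to ωB97X-D/def2-SVP//B3LYP-D3(BJ)/def2-SVP the barrier, counted from the reactant at its lowest located minimum, rises by 4.8 kcal/mol; both barriers are in electronic energy in the gas phase.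

Where does the step lead? The path closes with a -37.2 kcal/mol reaction energy at ωB97M-V/def2-TZVP//B3LYP-D3(BJ)/def2-SVP in the gas phase, in electronic energy, between the minima at the two ends of the path. The geometry's own level has a -35.4 kcal/mol reaction energy at B3LYP-D3(BJ)/def2-SVP in the gas phase, in electronic energy, between the minima at the two ends of the path. The calculation also reports a -35.1 kcal/mol reaction energy at ωB97M-V/def2-TZVP//B3LYP-D3(BJ)/def2-SVP in the gas phase, in electronic energy, between the separate, relaxed molecules of the two sides. The blind forecast of -48.0 kcal/mol for the reaction energy in electronic energy between the separate, relaxed molecules of the two sides at ωB97M-V/def2-TZVP//B3LYP-D3(BJ)/def2-SVP in the gas phase turned out 12.9 kcal/mol too low.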